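Which bonds have to be made, and which broken, in `c1ccc([C:7]#[N+:3][S-:8])cc1.C[C:6]#[C:1]c1ccoc1>>C[c:6]1[c:7](-c2ccccc2)[n:3][s:8][c:1]1-c1ccoc1`? The labels say that C7-C6 and S8-C1 form, and no bond is drawn as breaking outright. C7-N3 and C6-C1 are drawn as triple bonds on the left and stand in a ring on the right. That ring has five members, C1, C6, C7, N3 and S8, with the phenyl group on C7, the methyl group on C6 and the furyl group on C1. In the left-hand molecule N3 bears a formal positive charge and S8 a formal negative one. The step drawn here, read from left to right, is a 1,3-dipolar cycloaddition of a nitrile sulfide to an alkyne.

Ahead of any barrier for this step, a sceptic asks where the structures come from. The saddle point and the minima on both sides were optimised at B3LYP-D3(BJ)/def2-SVP, and every other level here is a single point on those structures. How far does the barrier differ when those same structures go to another level, and in which direction? The terms of the count have to be fixed beforehand: what follows is electronic energy at B3LYP-D3(BJ)/def2-SVP in the gas phase, with each barrier counted from the separated molecules, wherever nothing else is named.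

Start with the shifts. With B3LYP-D3(BJ)/def2-SVP as the reference, B3LYP/6-31G(d)//B3LYP-D3(BJ)/def2-SVP gives a barrier, counted from the separated molecules, that is 10.1 kcal/mol higher, in electronic energy in the gas phase. What does the dispersion term do by itself at the level of the geometry? At B3LYP-D3(BJ)/def2-SVP, in electronic energy, the D3(BJ) dispersion term lowers the barrier, counted from the separated molecules, by 10.0 kcal/mol. The remaining levels each change both name and basis set, and each needs its own answer. Next, with B3LYP-D3(BJ)/def2-SVP as the reference, M06-2X/6-311+G(d,p)//B3LYP-D3(BJ)/def2-SVP gives a barrier, counted from the separated molecules, that is 4.8 kcal/mol higher, in electronic energy in the gas phase. Then, with B3LYP-D3(BJ)/def2-SVP as the reference, PBE0-D3(BJ)/def2-TZVP//B3LYP-D3(BJ)/def2-SVP gives a barrier, counted from the separated molecules, that is 1.9 kcal/mol higher, in electronic energy in the gas phase. And finally, with B3LYP-D3(BJ)/def2-SVP as the reference, ωB97X-D/def2-TZVP//B3LYP-D3(BJ)/def2-SVP gives a barrier, counted from the separated molecules, that is 6.6 kcal/mol higher, in electronic energy in the gas phase.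

What, then, are the barriers themselves? One set of structures, the saddle point and the minima on both sides as optimised at B3LYP-D3(BJ)/def2-SVP, gives a barrier in electronic energy above the separated molecules in the gas phase of 11.3 kcal/mol at B3LYP-D3(BJ)/def2-SVP, 21.4 kcal/mol at B3LYP/6-31G(d), 21.3 kcal/mol at B3LYP/def2-SVP, 16.1 kcal/mol at M06-2X/6-311+G(d,p), 13.2 kcal/mol at PBE0-D3(BJ)/def2-TZVP and 17.9 kcal/mol at ωB97X-D/def2-TZVP.

The two ends of the path need the same scrutiny: how much energy separates the two sides at each level? The reference level yields a reaction energy that comes to -74.9 kcal/mol between the separate, relaxed molecules of the two sides, in electronic energy at B3LYP-D3(BJ)/def2-SVP in the gas phase. The single points begin with a reaction energy that comes to -64.8 kcal/mol between the separate, relaxed molecules of the two sides, in electronic energy at B3LYP/6-31G(d)//B3LYP-D3(BJ)/def2-SVP in the gas phase, and a reaction energy that comes to -63.8 kcal/mol between the separate, relaxed molecules of the two sides, in electronic energy at B3LYP/def2-SVP//B3LYP-D3(BJ)/def2-SVP in the gas phase comes next. Then stands a reaction energy that comes to -74.7 kcal/mol between the separate, relaxed molecules of the two sides, in electronic energy at M06-2X/6-311+G(d,p)//B3LYP-D3(BJ)/def2-SVP in the gas phase. Next is a reaction energy that comes to -84.3 kcal/mol between the separate, relaxed molecules of the two sides, in electronic energy at PBE0-D3(BJ)/def2-TZVP//B3LYP-D3(BJ)/def2-SVP in the gas phase, and the series closes with a reaction energy that comes to -79.6 kcal/mol between the separate, relaxed molecules of the two sides, in electronic energy at ωB97X-D/def2-TZVP//B3LYP-D3(BJ)/def2-SVP in the gas phase.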